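The reactant `[H]/N=[C:8](\N)[C:2](=O)/[N:3]=[CH:9]/C` is built around the carbonyl carbon C2, which carries the oxygen, the amidine carbon C8 and the nitrogen N3. C8 bears an imine nitrogen and an amino nitrogen. N3 is doubly bonded to C9, and C9 bears a methyl group and the hydrogen H9. The chain C9, N3, C2, C8 therefore has H9 at one end and the amidine carbon at the other. The step splits this molecule into two fragments. One is `C[C-:9]=[N+:3]=[C:2]=O`, drawn with a formal negative charge on C9 and a formal positive charge on N3. The other is `[H]/N=[CH:8]\N`, in which C8 carries the former H9. The oxygen stays on C2, the methyl group stays on C9, and both nitrogens stay on C8. As drawn, C2-C8 breaks, C9-H9 breaks and C8-H9 forms, while C2-N3 rises to a double bond. So two bonds break and one forms. At the transition state the reacting atoms H9, C9, N3, C2 and C8 form a ring of five atoms.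

From these structures the forecaster reasoned that a hydrogen shift through this ring would cost much more than the relaxed transfers of ordinary fragmentations. The charge-separated pair of fragments was thought to be high in energy because a carbanion beside an iminium-like nitrogen would gain only weak stabilisation from the cumulene and the methyl group. The amidine fragment was expected to give back little. The forecaster concluded that the barrier would carry both costs. The forecaster pictured a late transition state with the C2-C8 bond largely gone and H9 already close to C8.

The sequence of events was argued from the two carbons that share H9. The forecaster reasoned that C8 would accept hydrogen poorly as long as the C2-C8 bond stood, because a trigonal carbon conjugated with two nitrogens would first have to pyramidalise. The C9-H9 bond was thought to weaken early as N3 began to gain cumulene character. The forecaster concluded that the stretching of C9-H9 would run ahead of the formation of C8-H9. The forecaster reasoned that the path would therefore run in two stages through one transition state. The first stage would be C2-C8 lengthening and C9-H9 loosening, and in the second stage the hydrogen would complete its jump to C8.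

The calculation now takes over from the structures: the level is B3LYP-D3(BJ)/def2-SVP in the gas phase and the energies are given in electronic energy, unless something else is named; a barrier is counted from the minimum at the reactant end of the path. For the bonds, the bond orders are of Wiberg's kind, in the IAO basis.

Where on the path does the saddle point stand? The transition state lies at 54% of the stretch of the path in which the bonds change. For the two bonds to H9 and for the C2-C8 bond, at 54% of the stretch of the path in which the bonds change the electronic energy at B3LYP-D3(BJ)/def2-SVP in the gas phase is 77.6 kcal/mol above the minimum at the reactant end of the path, with C8-H9 at 1.22 Å (bond order 0.65), C9-H9 at 1.63 Å (0.27), C2-C8 at 2.14 Å (0.26). The climb to this saddle point comes out as a barrier in electronic energy above the minimum at the reactant end of the path at B3LYP-D3(BJ)/def2-SVP in the gas phase that comes to 77.6 kcal/mol. Beside it stands a barrier in electronic energy above the minimum at the reactant end of the path at ωB97M-V/def2-TZVP//B3LYP-D3(BJ)/def2-SVP in the gas phase that comes to 81.8 kcal/mol. On the height of the climb, the blind forecast of 55.0 kcal/mol for the barrier in electronic energy above the minimum at the reactant end of the path at B3LYP-D3(BJ)/def2-SVP in the gas phase was 22.6 kcal/mol too low. The blind forecast that the transition state would be late holds: judged by how far the bond changes have come, the transition state is late.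

How do the two bonds to H9 move along the stretch? C8-H9 reaches half of its change at 45% of the stretch of the path in which the bonds change, and C9-H9 reaches half of its change at 45% of that stretch. At the transition state, C8-H9 and C9-H9 are about equally far along. As to the sequence, the blind forecast that C9-H9 would change before C8-H9 along the path does not hold: along the path C9-H9 and C8-H9 change together. For the carbon-carbon bond, C2-C8 reaches half of its change at 42% of the stretch of the path in which the bonds change. Seen over the whole stretch, the blind forecast that the path would run in two stages does not hold: along the path the bonds change in one stage.

What remains of the old bonds once the saddle point is passed? Past the saddle point, for the same three bonds, at 98% of the stretch of the path in which the bonds change the electronic energy at B3LYP-D3(BJ)/def2-SVP in the gas phase is 70.1 kcal/mol above the minimum at the reactant end of the path, with C8-H9 at 1.11 Å (bond order 0.84), C9-H9 at 1.97 Å (0.08), C2-C8 at 2.59 Å (0.04). The point at 98% of that stretch is not the path's end: its energy stands 8.1 kcal/mol above the minimum at the product end of the path. The step has a 62.0 kcal/mol reaction energy in electronic energy between the minima at the two ends of the path at B3LYP-D3(BJ)/def2-SVP in the gas phase.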